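`CC[C:7](=O)[O:1]/[C:9](C)=[N:2]/C(OC)OC`

The oxygen O1 in `CC[C:7](=O)[O:1]/[C:9](C)=[N:2]/C(OC)OC` stands between two carbons: C7, a carbonyl carbon that carries an ethyl group, and C9, which carries a methyl group and is double-bonded to N2. N2 also holds a carbon bearing two methoxy groups and a hydrogen. In this structure N2 and C7 are linked only through C9 and O1. The step as drawn is `CC[C:7](=O)[O:1]/[C:9](C)=[N:2]/C(OC)OC>>CC[C:7](=O)[N:2](C(OC)OC)[C:9](C)=[O:1]`. As drawn, from left to right, this step is a Mumm rearrangement. In the product, N2 is bonded to C7, to C9 and to the carbon with the two methoxy groups, and C9 is a carbonyl carbon with O1 as its oxygen. The new bond N2-C7 forms and O1-C7 breaks. C9-O1 rises to a double bond, and C9-N2 drops to a single bond. How high is the saddle point between these two structures, what is the energy of the whole step, and how far do these numbers differ from level to level?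

The saddle point and the minima on both sides were optimised at B3LYP-D3(BJ)/def2-SVP, and each of the other levels named here is a single point on those geometries. The setting, unless another is named: electronic energy, B3LYP-D3(BJ)/def2-SVP, the gas phase, with a barrier measured from the reactant at its lowest located minimum. For this rearrangement the calculation finds a barrier that comes to 14.3 kcal/mol above the reactant at its lowest located minimum, in electronic energy at B3LYP-D3(BJ)/def2-SVP in the gas phase. Across the whole step there is a reaction energy that comes to -18.1 kcal/mol between the reactant and the product, each at its lowest located minimum, in electronic energy at B3LYP-D3(BJ)/def2-SVP in the gas phase.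

What happens with another basis set? B3LYP-D3(BJ)/6-31G(d) keeps the functional and replaces the basis set. This single point gives a barrier that comes to 14.5 kcal/mol above the reactant at its lowest located minimum, in electronic energy at B3LYP-D3(BJ)/6-31G(d)//B3LYP-D3(BJ)/def2-SVP in the gas phase. For the whole step it yields a reaction energy that comes to -15.8 kcal/mol between the reactant and the product, each at its lowest located minimum, in electronic energy at B3LYP-D3(BJ)/6-31G(d)//B3LYP-D3(BJ)/def2-SVP in the gas phase. Going from B3LYP-D3(BJ)/def2-SVP to B3LYP-D3(BJ)/6-31G(d)//B3LYP-D3(BJ)/def2-SVP, in electronic energy in the gas phase, moves the barrier, counted from the reactant at its lowest located minimum, by 0.2 kcal/mol: the two values count as about the same.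

PBE0-D3(BJ)/def2-TZVP replaces both the functional and the basis set. Here the saddle point comes out with a barrier that comes to 14.1 kcal/mol above the reactant at its lowest located minimum, in electronic energy at PBE0-D3(BJ)/def2-TZVP//B3LYP-D3(BJ)/def2-SVP in the gas phase. The whole step carries a reaction energy that comes to -15.7 kcal/mol between the reactant and the product, each at its lowest located minimum, in electronic energy at PBE0-D3(BJ)/def2-TZVP//B3LYP-D3(BJ)/def2-SVP in the gas phase. Going from B3LYP-D3(BJ)/def2-SVP to PBE0-D3(BJ)/def2-TZVP//B3LYP-D3(BJ)/def2-SVP, in electronic energy in the gas phase, moves the barrier, counted from the reactant at its lowest located minimum, by 0.2 kcal/mol: the two values count as about the same.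

M06-2X/6-311+G(d,p) also replaces both. The single point on the saddle point gives a barrier that comes to 18.9 kcal/mol above the reactant at its lowest located minimum, in electronic energy at M06-2X/6-311+G(d,p)//B3LYP-D3(BJ)/def2-SVP in the gas phase. For the whole step the value is a reaction energy that comes to -15.2 kcal/mol between the reactant and the product, each at its lowest located minimum, in electronic energy at M06-2X/6-311+G(d,p)//B3LYP-D3(BJ)/def2-SVP in the gas phase. Going from B3LYP-D3(BJ)/def2-SVP to M06-2X/6-311+G(d,p)//B3LYP-D3(BJ)/def2-SVP, in electronic energy in the gas phase, raises the barrier, counted from the reactant at its lowest located minimum, by 4.6 kcal/mol.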